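The forecaster's first thought on seeing `[BH3-:5][NH3+:9].C/[CH:3]=[N:7]/c1ccc(F)cc1>>[BH2:5][NH2:9].C[CH2:3][NH:7]c1ccc(F)cc1` was that boron would pass a hydridic hydrogen to the imine carbon, and that N9 would pass a protic hydrogen to the imine nitrogen. As drawn, from left to right, this step is a transfer of two hydrogens from an amine borane to an imine.

What does the drawing itself settle? B5 carries H5, and N9 carries H9. C3 is double-bonded to N7, C3 bears a methyl group, and N7 bears a para-fluorophenyl ring. Two bonds form, H9-N7 and H5-C3, and two break, H9-N9 and B5-H5, while C3-N7 drops to a single bond.

Which of the two hydrogens should travel in front? The forecaster reasoned that the methyl group would leave C3 only modestly electrophilic. It reasoned that the ring on N7 would draw density out of the imine. That pull should make C3 a better hydride acceptor and N7 a poorer proton acceptor until the hydride had begun to arrive. The forecaster concluded that hydride transfer should run in front. At the transition state the new H5-C3 bond should be well on its way, while H9-N9 should be stretched only slightly.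

How high should the pass be? The forecaster reasoned that two molecules gathered into one ordered arrangement would pay a considerable price in entropy at room temperature. The free-energy barrier should then sit well above the electronic one, somewhere in the region the forecaster named.

And the look of the transition state? The forecaster judged the reaction somewhat exergonic. With the hydride on its way and the proton only starting, it concluded that the transition state would be central.

Now the calculation, beginning with who is who. Partner A is `[BH3-:5][NH3+:9]`, which bears N9, B5, H5 and H9, and partner B is `C/[CH:3]=[N:7]/c1ccc(F)cc1`, which bears C3 and N7.

How do the frontier orbitals of the two partners face each other? The gap from the HOMO of partner A to the LUMO of partner B at B3LYP-D3(BJ)/def2-SVP, 6.3 eV, and the gap from the HOMO of partner B to the LUMO of partner A at B3LYP-D3(BJ)/def2-SVP, 6.4 eV, are about the same.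

How high is the pass? Unless something else is named, an energy here is a free energy (harmonic, 1 atm) at ωB97M-V/def2-TZVP on geometries from B3LYP-D3(BJ)/def2-SVP in the gas phase, and a barrier is counted from the separated molecules. Reshaping the two partners has its price, and the electronic distortion energy of partner A at B3LYP-D3(BJ)/def2-SVP in the gas phase, 26.0 kcal/mol, is larger than that of partner B, 12.1 kcal/mol. The 26.0 kcal/mol of electronic energy to distort partner A, the 12.1 kcal/mol of electronic energy to distort partner B and the electronic interaction energy of -35.2 kcal/mol between them add up to the barrier of 2.9 kcal/mol in electronic energy above the separated molecules at B3LYP-D3(BJ)/def2-SVP in the gas phase. For the step as a whole, the calculation arrives at a barrier in free energy (harmonic, 1 atm) above the separated molecules at ωB97M-V/def2-TZVP//B3LYP-D3(BJ)/def2-SVP in the gas phase that comes to 20.7 kcal/mol. The blind forecast of 27.0 kcal/mol for the barrier in free energy (harmonic, 1 atm) above the separated molecules at ωB97M-V/def2-TZVP//B3LYP-D3(BJ)/def2-SVP in the gas phase came out 6.3 kcal/mol too high. Beyond the pass comes a reaction energy of -27.5 kcal/mol in free energy (harmonic, 1 atm) between the separate, relaxed molecules of the two sides at ωB97M-V/def2-TZVP//B3LYP-D3(BJ)/def2-SVP in the gas phase.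

What does the saddle point look like? It has a single imaginary frequency of 1140i cm-1, and the path has a single stage.

The bond that forms at C3 is the first length to ask about. Along the path, the optimised structures have H5-C3 at 1.11 Å at the product end of the path and H5-C3 at 1.42 Å at the transition state. The forecast of 1.50 Å for H5-C3 came out 0.08 Å too long, which counts as a hit.

The bond that breaks at N9 is the second. Here the computed path has H9-N9 at 1.04 Å at the reactant end of the path and H9-N9 at 1.21 Å at the transition state. The forecast of 1.14 Å for H9-N9 came out 0.07 Å too short, which counts as a hit.

How much charge crosses from one molecule to the other? By bond order is meant the Wiberg bond order in the IAO basis, by charge the IAO charge, at B3LYP-D3(BJ)/def2-SVP. Partner A has given up 0.18 e of charge at the transition state, and partner B has taken up 0.18 e of charge at the transition state.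

Where, finally, do the four bonds stand on their way from one end of the path to the other? H5-C3 has covered 44% of the way to its product bond order at the transition state, and B5-H5 has covered 46% of the way to its product bond order. B5-H5 and H5-C3 are about equally far along at the transition state. On the other hydrogen, H9-N7 has covered 33% of the way to its product bond order at the transition state, and H9-N9 has covered 34% of the way to its product bond order. H9-N9 and H9-N7 are about equally far along at the transition state. The four forming and breaking bonds have made 39% of their change in bond order on average at the transition state, with a synchronicity of 0.90 at the transition state. The blind forecast that the transition state would be central does not hold: the transition state is early.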